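`[Rh+2:2]<-1<-2<-3<-4(<-[n:1]5c(-c6[cH:5]cc(cc6)NC(C)=O)c6c(cc(OC)c(c6)OC)c(n5)O)(<-[cH]5[cH]4[cH]1[cH-]3[cH]52)[O:4]C(=[O:3])C>>[Rh+2:2]<-1<-2<-3<-4<-5(<-[O:4]=C(C)[OH:3])([c:5]6c(ccc(NC(C)=O)c6)-c6[n:1]5nc(O)c5cc(OC)c(cc65)OC)<-[cH]5[cH]4[cH]3[cH-]2[cH]51`

Begin at the acetamido group at the far end and walk inward along its benzene ring. That ring carries C5, with H5 on it, beside the carbon that joins the ring to a phthalazine. The phthalazine holds a pair of methoxy groups on its outer ring and a hydroxyl beside its second nitrogen. Its other nitrogen, N1, lends electrons to Rh2, where your walk ends. What else sits on the metal? The ligands on Rh2 at the start include cyclopentadienyl and acetate. The acetate reaches Rh2 through O4, with O3 hanging free. Though it is not drawn, at the start C5 is in contact with Rh2.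

In kind, the step is a metalation of an aromatic carbon by rhodium, with the proton passed to a bound carboxylate. In the drawing Rh2-C5 and H5-O3 form while C5-H5 breaks. A neural network potential named OrbMol v2 provided the energies and structures. The system carries one positive charge overall, and no counterion was included. This is a single step of the cycle, from a complex treated as already formed. Opening the carboxylate chelate comes before this step and is not in the barrier.

The forecaster worked from the kind of step, the drawing and a short note on the start, and had no number to go on. It reasoned that the contact at the start had already paid for much of the reorganisation, with the aryl ring turned toward the metal and the acetate pointed at the hydrogen. What remained, it judged, was one concerted shift in which the cationic metal pulled electron density from the carbon-hydrogen bond while O3 took the proton. It considered the bare cyclopentadienyl ring less crowded and less donating than a fully methylated one, which left the metal more electrophilic and helped the step. It took the acetamido group, meta to C5, as a mild influence that left the ring reasonably electron-rich, and it looked for a modest barrier. For the end of the step it pictured a strong bond from Rh2 to C5 in a metallacycle, with acetic acid held through O4, and it reasoned that a neutral acid was a weaker ligand than anionic acetate, which offset much of the gain and left the step slightly downhill. It placed the saddle point fairly centrally, with the metal-carbon bond almost formed and C5-H5 stretched well past its normal length, the hydrogen shared between C5 and O3.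

What did the calculation find? OrbMol v2 aims to copy ωB97M-V/def2-TZVPD, and a small network trained at that level on similar steps corrected the electronic energies. The electronic energies hold no zero-point energy, and a hydrogen moves in this step. Values are gas-phase electronic energy, measured from the starting form. The step climbs over a barrier that comes to 8.3 kcal/mol. A single initial conformer stands behind the barrier. The guess of 10.5 kcal/mol for the barrier ended up 2.2 kcal/mol too high. Counted from the start, the final form is 9.4 kcal/mol lower, with a barrier of 17.7 kcal/mol for the way back standing behind it. The guess for the end minus the start, -3.5 kcal/mol, was 5.9 kcal/mol too high.

How far has the metal come toward C5? At the transition state Rh2-C5 stands at 2.20 Å; it is 2.54 Å before the step and 2.02 Å after the step. The forecast of 2.17 Å for Rh2-C5 in the transition state turned out 0.03 Å too short. What becomes of the bond being broken? C5-H5 passes from 1.08 Å before the step to 1.29 Å in the transition state. For C5-H5 at the transition state the forecast was 1.36 Å, 0.07 Å too long. And the moving hydrogen? H5-O3 is 1.37 Å at the transition state and 0.98 Å after the step, and the angle C5-H5-O3 is 165° at the saddle point. What of the metal's other contacts? Rh2-O4 runs from 2.02 Å through 2.06 Å in the transition state to 2.14 Å. The angle O4-Rh2-C5 measures 101° in the transition state, and at the transition state the angle N1-Rh2-C5 is 77°, after the step 78°.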